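Which bonds have to be made and broken in `O=[C:6]=[CH:5]Cl.CO[C:8](C)=[C:4]=O>>CO[C@@:8]1(C)[C:6](=O)[C@H:5](Cl)[C:4]1=O`, and what sits at the reacting atoms on each side?

The step drawn here, read from left to right, is a [2+2] cycloaddition of two ketenes to a cyclobutane-1,3-dione.

Two new bonds have to be made, and each joins a carbon of one ketene to a carbon of the other: C5-C4 forms and C6-C8 forms. The drawing shows no bond lost outright. C5-C6 drops to a single bond. C8-C4 drops to a single bond.

The left side holds two molecules. In chloroketene, `O=[C:6]=[CH:5]Cl`, C6 is the central ketene carbon, double-bonded to oxygen and to C5, and C5 carries one chlorine and one hydrogen. In the second ketene, `CO[C:8](C)=[C:4]=O`, C4 is the central carbon, double-bonded to oxygen and to C8, and C8 carries a methoxy group and a methyl group.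

The right side holds one molecule, `CO[C@:8]1(C)[C:4](=O)[C@@H:5](Cl)[C:6]1=O`, built on a four-membered carbon ring. Around that ring the atoms run C8, C6, C5, C4. C4 and C6 are the two ketone carbons, and C5 and C8 each stand between them. C5 and C8 each bear two different substituents outside the ring, and the drawing gives them a defined cis/trans configuration.

Both levels are run on one set of geometries, from B3LYP-D3(BJ)/def2-SVP; reaction energies are differences between the separate, relaxed molecules of the two sides; electronic energies in the gas phase are used throughout.

For this step the calculation gives a reaction energy of -32.1 kcal/mol at B3LYP/def2-SVP and of -39.0 kcal/mol at B3LYP-D3(BJ)/def2-SVP; the shift is -6.9 kcal/mol.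

Within the class, over 52 counted steps, the same change of level shifts the reaction energy by -7.3 kcal/mol in the median, by -7.9 kcal/mol to -5.2 kcal/mol in eight of ten; this step is among those counted and lies inside that span.

As to a further step of the class, its reaction energy at B3LYP/def2-SVP less 7.3 kcal/mol stands for the one at B3LYP-D3(BJ)/def2-SVP; 2.1 kcal/mol is the margin, that span's farthest reach from its median; the margin tells how well the one level can stand in for the other in this class, not how accurate either is.

Worked on this step, -32.1 kcal/mol less 7.3 kcal/mol makes -39.4 kcal/mol; the calculation at B3LYP-D3(BJ)/def2-SVP has -39.0 kcal/mol, 0.4 kcal/mol away, inside the margin.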